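Which groups sit on or next to the reacting atoms of `C/[C:3](=[CH:6]/[C:5](c1cc(F)cc(F)c1)=[O:1])[O:7][SiH3:4]>>C[C:3](/[CH:6]=[C:5](/c1cc(F)cc(F)c1)[O:1][SiH3:4])=[O:7]`? On the left, C3 bears a methyl group and O7, and O7 bears the silyl group, whose silicon Si4 carries three hydrogens. C3 is double-bonded to C6, a carbon with one hydrogen. C6 is joined to C5, and C5 bears the carbonyl oxygen O1 and a phenyl ring with fluorine at both meta positions.

As drawn, from left to right, this step is a 1,5-shift of a silyl group between the two oxygens of a silyl enol ether of a 1,3-dicarbonyl compound.

Which bonds to silicon change? Si4 is bonded to O7 on the left and to O1 on the right. O7-Si4 breaks and O1-Si4 forms: one bond to silicon is lost, one is new, and the silyl group keeps its three hydrogens.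

What happens along the chain between the two oxygens? The chain runs O7, C3, C6, C5, O1, and each of its four bonds changes its order. C3-O7 rises to a double bond, and C6-C3 drops to a single bond. C5-C6 rises to a double bond, and O1-C5 drops to a single bond. C6 keeps its one hydrogen and stands between C3 and C5 on both sides.

What is new in the product? O7 is now a ketone oxygen on C3, which also bears the methyl group. O1 now carries the silyl group on C5, which also bears the fluorinated phenyl ring.

Geometries from B3LYP-D3(BJ)/def2-SVP; on them electronic energies in the gas phase, barriers from the reactant at its lowest located minimum.

From B3LYP/def2-SVP to B3LYP-D3(BJ)/def2-SVP this step's barrier goes from 5.1 kcal/mol to 4.8 kcal/mol: by -0.3 kcal/mol. The class's own record, 96 steps computed alike: a median move of -0.3 kcal/mol, eight of ten from -0.8 kcal/mol to +0.4 kcal/mol: this step lies inside that span. A small median move, -0.3 kcal/mol: what counts on a next step of this class computed alike is the allowance, 0.7 kcal/mol around the barrier at B3LYP/def2-SVP with the median added: it held in eight of ten or more of these steps. For this step the sum is 4.8 kcal/mol and the barrier at B3LYP-D3(BJ)/def2-SVP 4.8 kcal/mol: 0.0 kcal/mol apart, within the allowance; without the median added the miss is 0.3 kcal/mol; this step is itself among the 96 steps counted.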